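Look at what sits on the reacting atoms in `C/[CH:4]=[N+:5](/C)[O-:2].C/[CH:6]=[CH:9]/[N+](=O)[O-]>>C[C@@H:4]1[N:5](C)[O:2][C@@H:6](C)[C@@H:9]1[N+](=O)[O-]`. C4 carries a methyl group and a double bond to N5. N5 carries a second methyl group and the oxygen O2. In the other partner, C6 carries a methyl group, C9 carries the nitro group, and a double bond joins them.

As drawn, from left to right, this step is a 1,3-dipolar cycloaddition of a nitrone to an alkene.

Which bonds change? C4-C9 forms, O2-C6 forms, C4-N5 drops to a single bond and C9-C6 drops to a single bond. The product holds a five-membered ring.

What would you guess from the structures alone? The forecaster reasoned that the nitro group would pull electron density out of the alkene. Charge transfer should then be favourable, and the barrier should lie below that of a plain alkene. The forecaster expected a clearly negative reaction energy, since two pi bonds would give way to two sigma bonds. Loss of conjugation in both partners and three neighbouring substituents on the new ring should keep it less negative than for unsubstituted partners.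

So how high is the climb? Here the level is M06-2X/def2-TZVP//B3LYP-D3(BJ)/def2-SVP in the gas phase, energies are told in electronic energy and a barrier is measured from the separated molecules, save where something else is named. The calculation arrives at a barrier that comes to 9.6 kcal/mol above the separated molecules, in electronic energy at M06-2X/def2-TZVP//B3LYP-D3(BJ)/def2-SVP in the gas phase. The blind forecast of 11.5 kcal/mol for the barrier in electronic energy above the separated molecules at M06-2X/def2-TZVP//B3LYP-D3(BJ)/def2-SVP in the gas phase came out 1.9 kcal/mol too high, which counts as a hit.

What happens when you leave the bare electronic energy behind? Zero-point energy is the vibrational energy that a molecule keeps even at absolute zero. With that term included, you have a barrier that comes to 11.7 kcal/mol above the separated molecules, in electronic energy with zero-point energy at M06-2X/def2-TZVP//B3LYP-D3(BJ)/def2-SVP in the gas phase. Next comes a barrier that comes to 10.7 kcal/mol above the separated molecules, in enthalpy at M06-2X/def2-TZVP//B3LYP-D3(BJ)/def2-SVP in the gas phase. And the step to free energy? Here the calculation reports a barrier that comes to 25.6 kcal/mol above the separated molecules, in free energy (harmonic, 1 atm) at M06-2X/def2-TZVP//B3LYP-D3(BJ)/def2-SVP in the gas phase. Treat the low modes differently and you meet a barrier that comes to 25.8 kcal/mol above the separated molecules, in free energy (low modes after Grimme, 1 atm) at M06-2X/def2-TZVP//B3LYP-D3(BJ)/def2-SVP in the gas phase. What about the standard state? Now you read a barrier that comes to 23.7 kcal/mol above the separated molecules, in free energy (harmonic, 1 M) at M06-2X/def2-TZVP//B3LYP-D3(BJ)/def2-SVP in the gas phase. Both changes at once leave you with a barrier that comes to 23.9 kcal/mol above the separated molecules, in free energy (low modes after Grimme, 1 M) at M06-2X/def2-TZVP//B3LYP-D3(BJ)/def2-SVP in the gas phase.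

Where does the step lead? The step has a -31.4 kcal/mol reaction energy between the separate, relaxed molecules of the two sides, in electronic energy at M06-2X/def2-TZVP//B3LYP-D3(BJ)/def2-SVP in the gas phase. The blind forecast of -29.0 kcal/mol for the reaction energy in electronic energy between the separate, relaxed molecules of the two sides at M06-2X/def2-TZVP//B3LYP-D3(BJ)/def2-SVP in the gas phase came out 2.4 kcal/mol too high. The path shows a -21.1 kcal/mol reaction energy between the minima at the two ends of the path, in electronic energy at M06-2X/def2-TZVP//B3LYP-D3(BJ)/def2-SVP in the gas phase. The same path shows a -16.0 kcal/mol reaction energy between the minima at the two ends of the path, in electronic energy at B3LYP-D3(BJ)/def2-SVP in the gas phase.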